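Notes for later, on this one step: `c1cc([N:7]=[C:2]=[N:5]c2ccoc2)co1.C[C:6](=[O:1])[OH:8]>>C[C:6]([O:1]/[C:2]([NH:7]c1ccoc1)=[N:5]\c1ccoc1)=[O:8]`.

The forecaster reasoned that the carbonyl oxygen O1 would attack the central carbon C2.

As drawn, from left to right, this step is an addition of a carboxylic acid to a carbodiimide over a ring of six, giving the O-acylisourea.

Partner A is `[C:2](=[N:7]c1ccoc1)=[N:5]c1ccoc1`, which bears C2, N5 and N7, and partner B is `C[C:6](=[O:1])[OH:8]`, which bears O1, C6, O8 and H8.

Reading the drawing slowly helps here. C2 is double-bonded to both N5 and N7, and each of these nitrogens carries a furan ring. Partner A is symmetric as drawn, so only the labels tell the two nitrogens apart. In partner B, C6 carries a methyl group, the double-bonded O1 and the hydroxyl oxygen O8, and H8 is bonded to O8. On the product side O1 is bonded to C2 and the former H8 is bonded to N7, while N5 keeps its double bond to C2. So N7-H8 forms, C2-O1 forms and O8-H8 breaks. N7-C2 drops to a single bond, O1-C6 drops to a single bond and C6-O8 rises to a double bond. The oxygen that was the carbonyl oxygen is now the one bonded to C2, and the old hydroxyl oxygen is the new carbonyl oxygen. To trace the closed path, go from O1 to C2, C2 to N7, N7 to H8, H8 to O8, O8 to C6, and C6 back to O1.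

The forecaster reasoned that C2 would be strongly electrophilic between its two imine-type nitrogens. The forecaster expected H8 to leave O8 and land on N7 in the same event. The forecaster reasoned that both events could run through one cyclic arrangement of those atoms. That ring was thought to let the proton transfer and the carbon-oxygen bond formation reinforce each other. The furan rings were thought to sharpen the electrophilicity of C2 and to reduce the basicity of N7 slightly. The forecaster argued that bringing two molecules together would add a free-energy cost to the electronic barrier. The forecaster pictured C2-O1 as still long at the transition state. The forecaster expected a stretched O8-H8 and a proton lying between O8 and N7. The forecaster concluded that the transition state should be central.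

Now the calculation, and the height of the climb comes up for the opening question.

The level is ωB97M-V/def2-TZVP//B3LYP-D3(BJ)/def2-SVP in the gas phase and the energies are given in free energy (low modes after Grimme, 1 atm), unless something else is named; a barrier is counted from the separated molecules.

The barrier in free energy (low modes after Grimme, 1 atm) above the separated molecules in the gas phase, always with the saddle point and the minima on both sides as optimised at B3LYP-D3(BJ)/def2-SVP, comes to 13.4 kcal/mol at B3LYP-D3(BJ)/def2-SVP, 21.7 kcal/mol at M06-2X/def2-TZVP, 18.0 kcal/mol at PBE0-D3(BJ)/def2-TZVP, 21.4 kcal/mol at ωB97X-D/6-311+G(d,p) and 20.4 kcal/mol at ωB97M-V/def2-TZVP.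

The blind forecast of 22.0 kcal/mol for the barrier in free energy (low modes after Grimme, 1 atm) above the separated molecules at ωB97M-V/def2-TZVP//B3LYP-D3(BJ)/def2-SVP in the gas phase lies 1.6 kcal/mol over the calculated value and counts as a hit.

The step as a whole comes with a reaction energy of -2.9 kcal/mol in free energy (low modes after Grimme, 1 atm) between the separate, relaxed molecules of the two sides at ωB97M-V/def2-TZVP//B3LYP-D3(BJ)/def2-SVP in the gas phase.

What does the saddle point look like? The optimised structure has a single imaginary frequency of 1038i cm-1. Which bonds carry that motion? Of the stretching of the three forming and breaking bonds in the imaginary mode, O8-H8 makes up 50%. Of the stretching of the three forming and breaking bonds in the imaginary mode, N7-H8 makes up 48%. Of the stretching of the three forming and breaking bonds in the imaginary mode, C2-O1 makes up 1%.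

Then the distances, one bond at a time. The proton's new partner stands at an N7-H8 distance of 1.26 Å at the transition state, on the way to an N7-H8 distance of 1.02 Å at the product end of the path.

The blind forecast of 1.35 Å for N7-H8 at the transition state is 0.09 Å longer than the calculated value and counts as a hit.

On the carbon side the calculation has a C2-O1 distance of 1.98 Å, heading for a C2-O1 distance of 1.41 Å at the product end of the path.

The blind forecast of 1.90 Å for C2-O1 at the transition state is 0.08 Å shorter than the calculated value and counts as a hit.

The bond being given up starts from an O8-H8 distance of 0.99 Å at the reactant end of the path and reaches an O8-H8 distance of 1.21 Å at the transition state.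

Distances alone leave the electronic side open, so bond orders and charges come next. The bond orders are of Wiberg's kind, in the IAO basis and the charges are IAO charges, at B3LYP-D3(BJ)/def2-SVP. The two forming bonds show an N7-H8 bond order of 0.45 at the transition state and a C2-O1 bond order of 0.31. The breaking bond stands at an O8-H8 bond order of 0.42. The remaining ring bonds carry a C6-O8 bond order of 1.40, an N7-C2 bond order of 1.46 and an O1-C6 bond order of 1.46. Outside the ring stands a C2-N5 bond order of 1.98.

For the charges, each atom goes beside itself at the start of the path. The central carbon has C2 with a charge of 0.35 e at the reactant end of the path and C2 with a charge of 0.41 e at the transition state. The travelling hydrogen has H8 with a charge of 0.34 e at the reactant end of the path and H8 with a charge of 0.30 e at the transition state. Between the molecules, partner A has given up 0.07 e of charge at the transition state, and partner B has taken up 0.07 e of charge at the transition state.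

The separate molecules give the frontier orbitals. Partner A has the HOMO of partner A at -6.2 eV at B3LYP-D3(BJ)/def2-SVP and the LUMO of partner A at -0.3 eV at B3LYP-D3(BJ)/def2-SVP. Partner B has the HOMO of partner B at -7.6 eV at B3LYP-D3(BJ)/def2-SVP and the LUMO of partner B at 0.2 eV at B3LYP-D3(BJ)/def2-SVP. The gap from the HOMO of partner B to the LUMO of partner A at B3LYP-D3(BJ)/def2-SVP, 7.3 eV, is larger than the gap from the HOMO of partner A to the LUMO of partner B at B3LYP-D3(BJ)/def2-SVP, 6.4 eV.

How far has each bond travelled at the saddle point? N7-H8 has made 48% of its change in bond order at the transition state, and O8-H8 has made 48% of its change in bond order. At the transition state, N7-H8 and O8-H8 are about equally far along. Along the path N7-H8 and O8-H8 change together. C2-O1 has made 33% of its change in bond order at the transition state. The three forming and breaking bonds have made 43% of their change in bond order on average. Along the path the bonds change in one stage.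

The blind forecast that the transition state would be central holds: the transition state is central.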